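A: Here is the step, with the alkene already sitting on copper. `[Cu:4]<-1([B:2]2OC(C)(C)C(C)(C)O2)(<-[CH2:5]=[CH:3]1CO/N=C/[C@@H]1[C@@H]2CN(CC2)C1)<-[C:1]1N(C(C)C)C=CN1C(C)C>>[Cu:4]([C@H:3]([CH2:5][B:2]1OC(C(C)(O1)C)(C)C)CO/N=C/[C@@H]1[C@@H]2CN(CC2)C1)<-[C:1]1N(C(C)C)C=CN1C(C)C`. In the drawing C5-B2 forms while Cu4-B2 and Cu4-C5 break.

B: In kind, the step is an insertion of an alkene into a copper-boron bond that leaves copper on the inner carbon.

A: What do the marks on the metal tell us?

B: An arrow marks a ligand atom that lends electrons to the metal, and neighbouring carbons with arrows are held side-on as one unit.

A: Then what sits on copper at the outset?

B: In the starting complex Cu4 carries a diisopropyl imidazolylidene carbene. Cu4 also carries B2, the boron of a pinacol boronate ring, and it holds the terminal alkene C3-C5. C3 bears the oxime ether arm, which ends in a bicyclic amine cage.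

A: And what does the end of the step look like?

B: An alkyl copper. C3 carries Cu4, the oxime ether arm and a methylene group, C5, which bears the pinacol boronate. The carbene stays on the metal.

A: The drawing leaves some questions open. Could the boron land on C3 instead?

B: The direction of addition was set by the drawing and not found by the calculation, and the direction with Cu4 on C5 is not told here.

A: Does the drawing carry on through the cycle?

B: The earlier and later steps of the cycle were left out.

A: Could the oxime ether or the amine cage take part?

B: No other reactive group of the molecule was tried.

A: Which spin state applies?

B: All three points were computed with paired spins, as a singlet.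

A: On to the shape at the three points, then.

B: OrbMol v2 (a neural network potential) provided the energies and coordinates; OrbMol v2 approximates ωB97M-V/def2-TZVPD, and a small network taught at that level on like steps corrected energies and geometries alike.

A: How do the copper contacts with the moving atoms read?

B: Cu4-B2 is 2.03 Å both in the first minimum and at the transition state. Cu4-C5 is 1.97 Å at the saddle, against 2.01 Å in the first minimum and 2.97 Å in the second minimum.

A: What about the alkene carbons?

B: C3-C5 runs from 1.39 Å through 1.48 Å at the saddle to 1.56 Å. Cu4-C3 measures 2.01 Å at the saddle point, against 2.07 Å in the first minimum and 1.96 Å in the second minimum.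

A: And the carbene?

B: Cu4-C1 stands at 1.90 Å at the transition state, against 1.97 Å in the first minimum and 1.93 Å in the second minimum.

A: How long is the new bond?

B: No length is given for C5-B2 in the transition structure, where the method is less certain. C5-B2 is 1.56 Å in the second minimum.

A: Now the energies.

B: Gas-phase electronic energy is meant, counted from the first minimum. The insertion climbs over a barrier of 11.3 kcal/mol. The barrier is that of a single initial conformer.

A: Where does the step finish?

B: Counted from the start, the final form is 22.6 kcal/mol lower. That alkyl copper then sits behind a return barrier of 33.9 kcal/mol.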